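Notes to self on this one. Start with what sits on the reacting atoms. In `Clc1ccc([NH2+:3][BH3-:6])cc1` the nitrogen N3 carries a para-chlorophenyl ring, the hydrogen H3 and the boron B6, and B6 carries H6 and two other hydrogens. N3 has a formal plus charge and B6 a formal minus charge. In `C1CC1[N:9]=[CH2:4]` the nitrogen N9 carries a cyclopropyl group and a double bond to C4, a methylene end.

The step as drawn: `Clc1ccc([NH2+:3][BH3-:6])cc1.C1CC1[N:9]=[CH2:4]>>Clc1ccc([NH:3][BH2:6])cc1.C1CC1[NH:9][CH3:4]`. The step drawn here, read from left to right, is a transfer of two hydrogens from an amine borane to an imine.

Reading the two sides against each other, H3 moves from N3 to N9 and H6 moves from B6 to C4. Two bonds form, H3-N9 and H6-C4. Two bonds break, H3-N3 and B6-H6. C4-N9 drops to a single bond. On the right, N3 keeps the ring and B6, and B6 keeps its two other hydrogens. N9 keeps the cyclopropyl group and now has the former H3, and C4 has three hydrogens, the former H6 among them. The formal charges on N3 and B6 are gone on the right side, with both products drawn neutral. The drawing says which bonds change and leaves the heights and the timing open.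

Energies are given in electronic energy at B3LYP-D3(BJ)/def2-SVP in the gas phase and a barrier is counted from the complex of the two partners, unless something else is named. By bond order is meant the Wiberg bond order in the IAO basis, by charge the IAO charge.

The atoms to watch are H3 and H6: once 26% of the stretch of the path in which the bonds change lies behind, the electronic energy at B3LYP-D3(BJ)/def2-SVP in the gas phase has come to 16.3 kcal/mol above the complex of the two partners; H3-N9 measures 1.38 Å (bond order 0.34), H6-C4 measures 1.85 Å (0.14), H3-N3 measures 1.19 Å (0.54), B6-H6 measures 1.27 Å (0.81).

How high does the path go? The calculation gives a barrier that comes to 17.8 kcal/mol in electronic energy above the complex of the two partners at B3LYP-D3(BJ)/def2-SVP in the gas phase. Right beside it stands a barrier that comes to 22.1 kcal/mol in electronic energy above the complex of the two partners at ωB97M-V/def2-TZVP//B3LYP-D3(BJ)/def2-SVP in the gas phase.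

Where does the transition state lie? The transition state comes at 32% of the stretch of the path in which the bonds change. Judged by how far the bond changes have come at the transition state, 35% on average (under 40% early, over 60% late), the transition state is early; the per cent of the stretch says where it lies on the way, which is another measure.

Do H3-N9 and H6-C4 change together or one after the other? Along the path H3-N9 changes before H6-C4. At which points are these two bonds half changed? H3-N9 is half changed at 33% of the stretch of the path in which the bonds change, and H6-C4 is half changed at 51% of that stretch. Along the path the bonds change in one stage.

What about the two bonds that break, H3-N3 and B6-H6? H3-N3 is half changed at 32% of the stretch of the path in which the bonds change, and B6-H6 is half changed at 49% of that stretch. Which pairs stand level at the transition state? H3-N3 and H3-N9 are about equally far along at the transition state, and B6-H6 and H6-C4 are about equally far along at the transition state. How do H3-N3 and B6-H6 stand against each other there? At the transition state, H3-N3 is further along than B6-H6.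

Next, H3 and H6 once more: once 95% of the stretch of the path in which the bonds change lies behind, the electronic energy at B3LYP-D3(BJ)/def2-SVP in the gas phase has come to 14.6 kcal/mol below the complex of the two partners; H3-N9 measures 1.01 Å (bond order 0.88), H6-C4 measures 1.12 Å (0.87), H3-N3 measures 1.98 Å (0.03), B6-H6 measures 1.96 Å (0.07).

From the point at 95% of that stretch the energy has 12.0 kcal/mol yet to fall to the minimum at the product end of the path. The step comes with a -26.6 kcal/mol reaction energy in electronic energy between the minima at the two ends of the path at B3LYP-D3(BJ)/def2-SVP in the gas phase.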